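`CC1(C)N=C(N)N=C(N)N1c1ccc([C:7](CCl)=[O:5])cc1.[MnH:4]<-1<-2(<-[C-]#[O+])(<-[NH:8](CC[P:3]1(C)C)CC[P:1]2(C)C)<-[C-]#[O+]`

I begin with what stays the same on both sides. The chloromethyl group stays on C7. The benzene ring stays bonded to the ring with the amino groups. The pincer stays on Mn4. Here is the step.

`CC1(C)N=C(N)N=C(N)N1c1ccc([C:7](CCl)=[O:5])cc1.[MnH:4]<-1<-2(<-[C-]#[O+])(<-[NH:8](CC[P:3]1(C)C)CC[P:1]2(C)C)<-[C-]#[O+]>>CC1(C)N=C(N)N=C(N)N1c1ccc([C@H:7](CCl)[O-:5])cc1.[Mn+:4]<-1<-2(<-[C-]#[O+])(<-[C-]#[O+])<-[P:1](C)(CC[NH:8]1CC[P:3]2(C)C)C`

The origin of energies and structures is OrbMol v2, which is a neural network potential. I read the metal first. In the starting complex Mn4 carries two carbon monoxide ligands and an amine pincer with two dimethylphosphino arms. H4 sits on Mn4, and H8 sits on N8. The two drawn molecules form a single complex at the start. By the drawing, C7-H4 forms while Mn4-H4 breaks. In kind, the step is a hydride transfer from manganese to a carbonyl carbon, which gives an ion pair. The step ends at an ion pair, in which O5 is held by H8 on N8. The drawing leaves it out, but at the end H4 is still held by Mn4 as well. All three points were computed with paired spins, as a singlet.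

The forecaster had the drawing, the kind of step, the method and a note on the starting form, and no number. The forecaster judged the hydrogen on Mn4 strongly hydridic, pushed by the phosphine arms and the amine, with only the carbon monoxide ligands drawing density back. It reasoned that the chloromethyl group activated C7 and helped carry the developing alkoxide, while the para nitrogen, twisted and tied into its guanidine-like ring, blunted that activation only slightly. It saw the key help in H8, which it expected to hydrogen-bond to O5 as charge built, holding the pair together and easing the outer-sphere transfer. Against this it weighed the gas phase, which offered no cushion for separating charge, and a final cation with an open site and no metal-oxygen bond. It judged that a close ion pair with a strong hydrogen bond recovered most of that cost, and it expected a mildly uphill step. The forecaster reasoned that a good hydride and a mildly uphill step gave a modest barrier, with a small reverse barrier that placed the saddle point somewhat late. It expected H4 past the midpoint of transfer, with the forming bond still long and the breaking bond stretched.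

Now the calculation. OrbMol v2 approximates ωB97M-V/def2-TZVPD; a small network trained at this level on like steps corrected the electronic energies. The electronic energies include no zero-point energy, while a hydrogen moves in this step. Values are gas-phase electronic energy, measured from the starting form. The step needs a climb of 3.7 kcal/mol to the saddle point. Just one starting arrangement and conformer of the partners was followed. For the barrier the forecast stood at 11.0 kcal/mol, 7.3 kcal/mol too high. Counted from the start, the final form is 2.7 kcal/mol lower. The guess for end minus start, 5.0 kcal/mol, proved 7.7 kcal/mol too high. The final form faces a return barrier of 6.4 kcal/mol.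

Now the geometry. Bond lengths at the start and the end are left out, as too few were checked. I check the pincer first. Mn4-N8 is 2.15 Å at the top of the barrier. Mn4-P3 reads 2.26 Å at the top of the barrier, and Mn4-P1 measures 2.25 Å at the top of the barrier. Then the ketone and H8. O5-C7 is 1.24 Å at the top of the barrier. O5···H8 is 1.90 Å at the top of the barrier, and at the top of the barrier N8-H8 is 1.03 Å. Last, the moving H4. At the top of the barrier the angle Mn4-H4-C7 comes to 148°. C7-H4 is 1.71 Å at the top of the barrier. For C7-H4 in the transition state the guess stood at 1.55 Å, 0.16 Å too short. At the top of the barrier Mn4-H4 reads 1.69 Å. On Mn4-H4 at the saddle the forecaster offered 1.76 Å, which is 0.07 Å too long.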